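On first sight of the two structures the forecaster reasoned that the substituents would set the course of the step. Here is the step as drawn: `COC[N:1]=[N+:2]=[N-:6].Clc1ccc([C:9]#[CH:8])cc1>>COC[n:1]1[n:2][n:6][c:9](-c2ccc(Cl)cc2)[cH:8]1`. As drawn, from left to right, this step is a 1,3-dipolar cycloaddition of an azide to an alkyne. Partner A is `COC[N:1]=[N+:2]=[N-:6]`, which bears N1, N2 and N6, and partner B is `[CH:8]#[C:9]c1ccc(Cl)cc1`, which bears C8 and C9.

Reading off the drawing: N1 carries the methoxymethyl group, N2 is the middle nitrogen of the chain, and N6 is the terminal nitrogen. C8 is the alkyne carbon that bears hydrogen, and C9 is the alkyne carbon that bears the para-chlorophenyl ring. Two bonds form, N1-C8 and N6-C9. The product holds a five-membered ring of three nitrogens and two carbons, with the methoxymethyl group on one nitrogen and the chlorophenyl ring on one carbon.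

Now the forecaster's line of thought. The forecaster reasoned that the methoxymethyl group would make N1 the nucleophilic end of the azide. It reasoned that N6 would be the more electrophilic end. C8 was thought to be the more electrophilic alkyne carbon and the easier one for N1 to reach. The forecaster concluded that these effects should put N1-C8 further along than N6-C9 at the transition state. That should give a shorter N1-C8 contact and a longer N6-C9 contact. For the height, the forecaster judged that partners of this kind should need heating; it reasoned that the chloroaryl group would trim the barrier a little. The forecaster reasoned that both forming bonds would stay well extended relative to their final lengths, and it inferred that the transition state would lie in the middle of the path.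

On to the calculation. The saddle point has a single imaginary frequency of 408i cm-1, and the path runs in one stage. Of the stretching of the two forming bonds in the imaginary mode, N1-C8 makes up 44%.

Start with the contact at the methoxymethyl end: the optimised structure has N1-C8 measuring 2.14 Å at the transition state. The forecast of 2.15 Å for N1-C8 turned out 0.01 Å too long, which counts as a hit. The contact at the aryl end comes out as N6-C9 measuring 2.26 Å. The forecast of 2.30 Å for N6-C9 turned out 0.04 Å too long, which counts as a hit. N6-C9 at the transition state, 2.26 Å, is longer than N1-C8, 2.14 Å. For scale, the finished ring has N1-C8 measuring 1.36 Å at the product end of the path and N6-C9 measuring 1.37 Å.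

Energies next. Unless something else is named, an energy here is an electronic energy at ωB97M-V/def2-TZVP on geometries from B3LYP-D3(BJ)/def2-SVP in the gas phase and a barrier is counted from the complex of the two partners. The whole step comes with a reaction energy of -69.5 kcal/mol between the minima at the two ends of the path, in electronic energy at ωB97M-V/def2-TZVP//B3LYP-D3(BJ)/def2-SVP in the gas phase. Splitting the saddle point into its parts is useful for these notes. The 17.4 kcal/mol of electronic energy to distort partner A, the 9.4 kcal/mol of electronic energy to distort partner B and the electronic interaction energy of -12.5 kcal/mol between them add up to the barrier of 14.3 kcal/mol in electronic energy above the separated molecules at B3LYP-D3(BJ)/def2-SVP in the gas phase. The electronic distortion energy of partner A at B3LYP-D3(BJ)/def2-SVP in the gas phase, 17.4 kcal/mol, is larger than that of partner B, 9.4 kcal/mol. The climb from the complex is a barrier of 23.7 kcal/mol above the complex of the two partners, in electronic energy at ωB97M-V/def2-TZVP//B3LYP-D3(BJ)/def2-SVP in the gas phase. The blind forecast of 24.0 kcal/mol for the barrier in electronic energy above the complex of the two partners at ωB97M-V/def2-TZVP//B3LYP-D3(BJ)/def2-SVP in the gas phase turned out 0.3 kcal/mol too high, which counts as a hit.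

Last question: where on the path does the saddle point lie? Charges are IAO charges and bond orders are Wiberg bond orders in the IAO basis, at B3LYP-D3(BJ)/def2-SVP. The two new contacts stand at N1-C8 with a bond order of 0.30 at the transition state and N6-C9 with a bond order of 0.27. Inside the partners the calculation has N2-N6 with a bond order of 2.16 and C8-C9 with a bond order of 2.48. Charge between the partners is worth a note too: partner A has given up 0.03 e of charge at the transition state, and partner B has taken up 0.03 e of charge at the transition state. Measured against the whole change, N1-C8 has made 23% of its change in bond order at the transition state, and N6-C9 has made 20% of its change in bond order. N1-C8 and N6-C9 are about equally far along at the transition state. On average the two forming bonds stand at 22% of their change in bond order at the transition state. The blind forecast that the transition state would be central does not hold: the saddle point is early.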